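`C[N:6]=[N+:4]=[N-:7].NC(=O)[CH:1]=[CH2:8]>>C[N:6]1[N:4]=[N:7][C@H:1](C(N)=O)[CH2:8]1`

`C[Si](C)(C)[N:6]=[N+:4]=[N-:7].NC(=O)[CH:1]=[CH2:8]>>C[Si](C)(C)[N:6]1[N:4]=[N:7][C@@H:1](C(N)=O)[CH2:8]1`

Read from left to right, both reactions drawn here are of one class: each is a 1,3-dipolar cycloaddition of an azide to an alkene.

The single change between the two structures is the group on N6: a methyl group in the methyl member, and a trimethylsilyl group, bonded through its silicon atom, in the trimethylsilyl member. Each azide is a chain of three nitrogen atoms, N6, N4 and N7, with a formal positive charge on the middle atom N4 and a formal negative charge on the terminal atom N7. The partner in both members is acrylamide, whose double bond C8-C1 joins the methylene carbon C8 to C1, the carbon that bears the primary amide group. Two bonds form and none breaks: N6-C8 forms at one end of the azide, and N7-C1 forms at the other. C8-C1 drops to a single bond, and N6-N4 drops to a single bond. The changed group sits directly on a reacting atom: N6, the nitrogen end of the new bond N6-C8. Each product is a neutral triazoline, a five-membered ring of N6, N4, N7, C1 and C8, in which N4-N7 is the one double bond and C1 carries the amide group.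

Every barrier below is an electronic energy in the gas phase; which barrier is the lower is said only for gaps over 1.0 kcal/mol; the zero of both barriers is the separated molecules; one set of geometries, from B3LYP-D3(BJ)/def2-SVP, serves both levels. At B3LYP-D3(BJ)/def2-SVP the barrier is 9.0 kcal/mol for the methyl member and 11.0 kcal/mol for the trimethylsilyl member: the two lie 2.0 kcal/mol apart, and the methyl member has the lower barrier. The methyl member's barrier stands at 14.2 kcal/mol and the trimethylsilyl member's at 16.8 kcal/mol at ωB97M-V/def2-TZVP; the methyl member's is the lower by 2.6 kcal/mol. From B3LYP-D3(BJ)/def2-SVP to ωB97M-V/def2-TZVP the methyl member's barrier moves by +5.2 kcal/mol and the trimethylsilyl member's by +5.8 kcal/mol: the gap (the trimethylsilyl member's barrier less the methyl member's) goes from +2.0 kcal/mol to +2.6 kcal/mol and so moves by 0.6 kcal/mol. Across 490 counted pairs of 505 reactions in this class, 6.2 kcal/mol is the median size of a barrier's move and 0.4 kcal/mol that of a gap's; eight of ten gaps move by 0.8 kcal/mol or less; the order that is called at B3LYP-D3(BJ)/def2-SVP, in 278 pairs, stands at ωB97M-V/def2-TZVP in 240, is turned round in none and is too close to call in 38; this pair is one of those counted. As for a further pair of this class, the estimate of the gap at ωB97M-V/def2-TZVP is the gap at B3LYP-D3(BJ)/def2-SVP, to within 0.8 kcal/mol in eight cases of ten; a barrier by itself moves by 6.2 kcal/mol in the median, at least twice as far as a gap (0.4 kcal/mol); these numbers leave aside how near either level comes to the truth. For this pair the gap's move is 0.6 kcal/mol: within the 0.8 kcal/mol of eight in ten; and the order stands: the lower barrier is the methyl member's at B3LYP-D3(BJ)/def2-SVP and at ωB97M-V/def2-TZVP.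

How often such an estimate holds was counted on some computed cases of the class; for further cases it may hold less often.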